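`Fc1ccc([C:6]2=[C:4](F)[C:8](=[O:2])[C:3](=[O:9])[O:5]2)cc1>>[O+:9]#[C-:3].Fc1ccc([C:6](=[O:5])[C:4](F)=[C:8]=[O:2])cc1`

`N#Cc1cccc([C:6]2=[C:4](F)[C:8](=[O:2])[C:3](=[O:9])[O:5]2)c1>>N#Cc1cccc([C:6]([C:4](F)=[C:8]=[O:2])=[O:5])c1.[C-:3]#[O+:9]`

One class holds both reactions shown: taken from left to right as drawn, either one is a loss of carbon monoxide from a furan-2,3-dione to an alpha-oxoketene.

The two structures differ in one group: on C6 the 4-fluorophenyl member carries a phenyl ring with fluorine para to the point of attachment, and the 3-cyanophenyl member carries a phenyl ring with a cyano group meta to that point. On the left-hand side of each reaction stands one molecule, a five-membered ring of O5, C3, C8, C4 and C6, with C3 and C8 as its two carbonyl carbons, a C4-C6 double bond and a fluorine on C4. On the right-hand side stand two molecules: carbon monoxide, made up of C3 and O9, and an open-chain ketene, in which C8 carries O2 and C6 is a ketone carbon bearing O5. In both members two bonds break, O5-C3 and C3-C8, and the ring is gone. The right-hand side joins no pair of atoms that stands apart on the left-hand side. Between atoms already bonded, O5-C6 rises to a double bond, C8-C4 rises to a double bond, C3-O9 rises to a triple bond, and C4-C6 drops to a single bond. The phenyl ring stands directly on C6 on both sides, on an atom whose bonds change. The fluorine of the 4-fluorophenyl member and the cyano group of the 3-cyanophenyl member lie further off, with ring carbons between them and C6.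

The four numbers rest on the structures optimised at B3LYP-D3(BJ)/def2-SVP, on which the harmonic frequencies are computed at the same level; a reaction energy is, for both members, the difference between the separate, relaxed molecules of the two sides, left-hand side subtracted from right-hand side; the level B3LYP-D3(BJ)/def2-SVP and the gas phase are common to the four reaction energies; lower means further towards the negative; at 1.0 kcal/mol or less apart, two reaction energies are too close to call; the zero-point-corrected energy of a molecule is its electronic energy together with what its harmonic vibrations hold at absolute zero.

In electronic energy the 4-fluorophenyl member shows a reaction energy of 31.2 kcal/mol, the 3-cyanophenyl member one of 30.1 kcal/mol; the 3-cyanophenyl member's reaction energy is the lower of the two, by 1.1 kcal/mol.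

In the zero-point-corrected energy the reaction energy of the 4-fluorophenyl member is 26.9 kcal/mol and that of the 3-cyanophenyl member 25.9 kcal/mol; with a difference of 1.0 kcal/mol no lower member is named.

The difference, the 3-cyanophenyl member's reaction energy less the 4-fluorophenyl member's, is what a formal exchange would cost or give: the 3-cyanophenyl member's reaction forwards together with the 4-fluorophenyl member's backwards.

On going from electronic energy to the zero-point-corrected energy the reaction energy of the 4-fluorophenyl member shifts by -4.3 kcal/mol, the one of the 3-cyanophenyl member by -4.2 kcal/mol; with its sign, the difference is -1.1 kcal/mol before and -1.0 kcal/mol after the change, 0.1 kcal/mol apart.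

Within the class (387 counted pairs from 281 reactions), 0.1 kcal/mol is the median size of a difference's change, 4.3 kcal/mol that of a reaction energy's shift; in eight pairs out of ten the change is 0.2 kcal/mol or less; a lower member can be named in electronic energy in 227 pairs: in the zero-point-corrected energy the same member is lower in 222, the other in none, and the call is too close in 5; the pairs counted for the class include this pair.

On a further pair from this class, no correction is applied: the difference in electronic energy is taken over in the zero-point-corrected energy, and eight times out of ten that misses by 0.2 kcal/mol or less; in 222 of the 227 ranked pairs the lower member stays the same; for a single reaction energy the median shift is 4.3 kcal/mol: at least twice a difference's 0.1 kcal/mol; the counts compare one setting with the other and give no verdict on the harmonic treatment.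

The rule, applied to this pair, misses by 0.1 kcal/mol, within the 0.2 kcal/mol allowed; and a ranking is possible in electronic energy (the 3-cyanophenyl member lower) but not in the zero-point-corrected energy.

How often such an estimate holds was counted on some computed cases of the class; for further cases it may hold less often.

B3LYP-D3(BJ)/def2-SVP puts the electronic reaction energies too high: on the same geometries ωB97M-V/def2-TZVP gives +23.2 kcal/mol for the 4-fluorophenyl member and +22.3 kcal/mol for the 3-cyanophenyl member.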